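`O=[c:1]1[o:9][c:8](-c2cccc(-c3ccc(F)cc3)c2)[n:5][s:6]1`

This case concerns one five-membered heterocycle that bears a biaryl group. C1 carries the exocyclic carbonyl oxygen and sits between O9 and S6. C8 sits between O9 and N5 and carries an aryl ring, which has a para-fluorophenyl group at its meta position. The remaining ring atoms, N5 and S6, carry no substituent. The step as drawn runs `O=[c:1]1[o:9][c:8](-c2cccc(-c3ccc(F)cc3)c2)[n:5][s:6]1>>O=[C:1]=[O:9].Fc1ccc(-c2cccc([C:8]#[N+:5][S-:6])c2)cc1`. The step drawn here, read from left to right, is a loss of carbon dioxide from a 1,3,4-oxathiazol-2-one to a nitrile sulfide.

Two bonds break, C8-O9 and S6-C1, and C1 leaves with O9 and the carbonyl oxygen as carbon dioxide. C8, N5 and S6 remain as a chain, with the biaryl group still on C8. In the drawn product C8 is triply bonded to N5, and the formal charges stand on N5, positive, and on S6, negative.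

The forecaster reasoned that S6-C1 would be the weakest link of the ring, a long and polarizable bond to a carbon already flanked by two oxygens. It reasoned that C8-O9 would be shorter and stronger and would lag. The forecaster expected S6-C1 to open ahead of C8-O9 along the path. The forecaster pictured both bonds breaking in one stage, with no intermediate. It judged that the transition state should sit somewhat past the midpoint, since the fragmentation should be uphill and should yield a high-energy dipole. The forecaster concluded that it would still count as central, because the bulk of carbon dioxide formation should come after the barrier. The forecaster reasoned that the aryl ring on C8 would help to stabilize the nitrile sulfide and would lower the barrier somewhat.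

For the energies that come next, the level is B3LYP-D3(BJ)/def2-SVP in the gas phase and the energies are given in electronic energy, unless something else is named; a barrier is counted from the minimum at the reactant end of the path. For the bonds, by bond order is meant the Wiberg bond order in the IAO basis, by charge the IAO charge. Following the path from the reactant end, the pair to look at is C8-O9 and S6-C1: at 1% of the stretch of the path in which the bonds change the electronic energy at B3LYP-D3(BJ)/def2-SVP in the gas phase is 6.1 kcal/mol above the minimum at the reactant end of the path, with C8-O9 at 1.45 Å (bond order 0.96), S6-C1 at 1.84 Å (0.98).

How many stages does the path have? The blind forecast that the path would run in one stage holds: the path has a single stage.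

Where does the transition state lie? The transition state lies at 48% of the stretch of the path in which the bonds change. The blind forecast that the transition state would be central does not hold: judged by how far the bond changes have come at the transition state, 62% on average (under 40% early, over 60% late), the transition state is late; the per cent of the stretch says where it lies on the way, which is another measure.

Do C8-O9 and S6-C1 change together or one after the other? The blind forecast that S6-C1 would change before C8-O9 along the path does not hold: along the path C8-O9 changes before S6-C1. Taken bond by bond, C8-O9 reaches half of its change at 32% of the stretch of the path in which the bonds change, and S6-C1 reaches half of its change at 49% of that stretch.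

How high does the energy stand at that transition state? The calculation gives a barrier in electronic energy above the minimum at the reactant end of the path at ωB97M-V/def2-TZVP//B3LYP-D3(BJ)/def2-SVP in the gas phase that comes to 41.2 kcal/mol. Beside it stands a barrier in electronic energy above the minimum at the reactant end of the path at B3LYP-D3(BJ)/def2-SVP in the gas phase that comes to 33.7 kcal/mol. The blind forecast of 33.0 kcal/mol for the barrier in electronic energy above the minimum at the reactant end of the path at B3LYP-D3(BJ)/def2-SVP in the gas phase came out 0.7 kcal/mol too low, which counts as a hit.

C8-O9 and S6-C1 come up once more: at 73% of the stretch of the path in which the bonds change the electronic energy at B3LYP-D3(BJ)/def2-SVP in the gas phase is 27.8 kcal/mol above the minimum at the reactant end of the path, with C8-O9 at 2.30 Å (bond order 0.07), S6-C1 at 2.44 Å (0.26). At 73% of that stretch the path is not yet at its end: the energy there lies 19.4 kcal/mol above the minimum at the product end of the path. The step carries an 8.4 kcal/mol reaction energy in electronic energy between the minima at the two ends of the path at B3LYP-D3(BJ)/def2-SVP in the gas phase.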